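`CO/[CH:2]=[CH:1]/[CH:6]=[CH:4]\[CH:10]=[C:3](\C(F)(F)F)[CH3:11]`

H11-C11 has to break and H11-C2 has to form in this reaction: `CO/[CH:2]=[CH:1]/[CH:6]=[CH:4]\[CH:10]=[C:3](\C(F)(F)F)[CH3:11]>>CO[CH2:2]/[CH:1]=[CH:6]\[CH:4]=[CH:10]/[C:3](C(F)(F)F)=[CH2:11]`. As drawn, from left to right, this step is a [1,7]-sigmatropic hydrogen shift.

The reactant is an open chain of seven carbons, running C2, C1, C6, C4, C10, C3, C11, with three alternating double bonds: C2-C1, C6-C4 and C10-C3. C2 stands at one end of the chain and carries one hydrogen and a methoxy group, joined through oxygen. C11 stands at the other end as a methyl group, and H11 is one of its three hydrogens. C3, the neighbour of that methyl group, also carries a trifluoromethyl group. As drawn, the C2-C1 double bond is trans and the C6-C4 double bond is cis. Across the C10-C3 double bond, C4 stands trans to the trifluoromethyl group and cis to C11.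

H11 is the one atom that changes partners, passing from C11 at one end of the chain to C2 at the other. The seven carbons stay joined in the same sequence, and the methoxy and trifluoromethyl groups stay on their carbons. All six bonds of the carbon chain change order in the same step: C1-C2, C4-C6 and C3-C10 each drop to a single bond, while C11-C3, C6-C1 and C10-C4 each rise to a double bond.

The product has a saturated C2 bearing two hydrogens, the former H11 among them, and the methoxy group. C11 is now a methylene end, doubly bonded to C3. The new C6-C1 and C10-C4 double bonds are both drawn cis.

Counted from the reactant at its lowest located minimum; in this class one molecule passes through the saddle point; all at B3LYP-D3(BJ)/def2-SVP in the gas phase, the geometries and harmonic frequencies too. Vibrations keep half a quantum each even at absolute zero: the zero-point energy; its change on the way to the saddle point goes into the barrier. 29.0 kcal/mol in electronic energy, 26.1 kcal/mol with zero-point energy: a correction of -2.9 kcal/mol. Four in five of 333 counted reactions of the class show a correction from -3.0 kcal/mol to -2.2 kcal/mol, median -2.6 kcal/mol. For a further reaction of the class: its electronic barrier less 2.6 kcal/mol, margin 0.4 kcal/mol: enough in at least four of five counted reactions. Here: 26.4 kcal/mol with the median correction, 26.1 kcal/mol by the calculation: 0.3 kcal/mol apart, inside the margin.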